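The bonds to make and break all stand in one drawing: `C/N=[C:9]1\[O:7][CH2:5][CH2:2]1>>CN=[C:9]=[CH2:2].[O:7]=[CH2:5]`. Sorted by what happens to the bonds, this step stands with steps that start from one molecule, from two public data sets, recomputed alike, in which likewise a carbon-carbon bond breaks, a carbon-oxygen bond breaks, a carbon-carbon single bond becomes a double bond and a carbon-oxygen single bond becomes a double bond. For the class it counts which bonds change and which of them share an atom, nothing else in the molecule; no member has more than 9 non-hydrogen atoms. C2-C5 breaks and C9-O7 breaks, while C9-C2 rises to a double bond and C5-O7 rises to a double bond. The starting material is an oxetane carrying an imine on the ring, a four-membered ring running C9, O7, C5, C2 and back to C9. All four ring bonds change, and they alternate round the ring: the two that break lie opposite each other, and so do the two that gain a second bond. C9 is the imine carbon, with single bonds to O7 and C2 and a double bond out of the ring to a nitrogen that bears a methyl group. C2 and C5 are methylene carbons, each with two hydrogens. O7 is bonded to C5 and C9 and to nothing else. One molecule goes in and two come out, and the ring is gone. One product is the ketenimine `[CH2:2]=[C:9]=NC`, in which C9 has double bonds on both sides, to the nitrogen and to the methylene end C2. The other is formaldehyde, `[CH2:5]=[O:7]`, with O7 as the carbonyl oxygen on C5. Counted from the minimum at the reactant end of the path: electronic energies, gas phase, geometries from B3LYP-D3(BJ)/def2-SVP throughout. +0.9 kcal/mol: by so much this step's barrier moves from M06-2X/def2-TZVP, 55.2 kcal/mol, to ωB97M-V/def2-TZVP, 56.1 kcal/mol. Of its class 99 steps are computed alike: for them that move has a median of -0.9 kcal/mol, and eight of ten lie between -1.5 kcal/mol and +0.7 kcal/mol: this step lies over the upper end of that span. The class moves by -0.9 kcal/mol in the median, by less than its allowance; on a single step the median may help or not; for a next step of this class computed alike, add the class's median to its barrier at M06-2X/def2-TZVP and allow 1.6 kcal/mol either way for the barrier at ωB97M-V/def2-TZVP: it held in eight of ten or more of these steps. Left as it stands, this step's 55.2 kcal/mol at M06-2X/def2-TZVP lies 0.9 kcal/mol from its barrier at ωB97M-V/def2-TZVP; adding the median gives 54.3 kcal/mol and leaves 1.8 kcal/mol: outside the allowance; for this one step adding the median widens the miss. The 99 steps counted include this step.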